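Amino groups and a methyl group sit on or next to the reacting atoms in `[H]/N=[C:4](/N)[N:3](N)/[C:7](N)=[N:9]/C>>[H]/N=[C:4](/N)[N:9](C)/[C:7](N)=[N:3]/N`. The bonds that change in this step: a carbon-nitrogen bond forms, a carbon-nitrogen bond breaks, a carbon-nitrogen single bond becomes a double bond and a carbon-nitrogen double bond becomes a single bond; the members of its class, steps that start from one molecule, drawn from a public data set and recomputed here, share this pattern. The sorting looks at the changing bonds and at which of them share an atom, at nothing beyond in the molecule; the members hold up to 9 non-hydrogen atoms. The reactant is a neutral acyclic molecule of six nitrogen and three carbon atoms. N3 stands at its centre, carries an amino group through a nitrogen-nitrogen single bond, and is joined by single bonds to C4 and C7. C4 bears an amino group and a double bond to an imine nitrogen that carries one hydrogen. C7 bears a second amino group and a double bond to N9, and N9 bears the methyl group. Each of the two carbon atoms C4 and C7 has three nitrogen neighbours. The reacting atoms run C4, N3, C7, N9 along the chain, with C4 and N9 at its two ends, and these two atoms share no bond in the reactant. In the step, C4-N9 forms and N3-C4 breaks, while N3-C7 rises to a double bond and C7-N9 drops to a single bond. At the saddle point C4, N3, C7 and N9 form a ring of four atoms. In the product, N9 bears C4, C7 and the methyl group, and N3, with its amino group, is now the imine nitrogen on C7. Both barriers count from the minimum at the reactant end of the path, at B3LYP-D3(BJ)/def2-SVP in the gas phase, with geometries and harmonic frequencies of that level; in this class one molecule passes through the saddle point. Vibrations keep half a quantum each even at absolute zero: the zero-point energy; its change on the way to the saddle point goes into the barrier. -2.2 kcal/mol: that is the correction of this step, whose barrier is 49.6 kcal/mol in electronic energy and 47.4 kcal/mol with zero-point energy. Four in five of 76 counted steps of the class show a correction from -3.1 kcal/mol to -1.5 kcal/mol, median -2.2 kcal/mol; this step's correction lies inside that range. For a further step of the class: its electronic barrier less 2.2 kcal/mol, margin 0.9 kcal/mol: enough in at least four of five counted steps. Here: 47.4 kcal/mol with the median correction, 47.4 kcal/mol by the calculation: 0.0 kcal/mol apart, inside the margin.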